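For the step below, what barrier and what reaction energy does each level give on one set of optimised structures, and how far does each barrier lie from the value at the level of those structures?

In `CS(=O)(=O)[N:3]=[N+:2]=[N-:9].C/[CH:1]=[CH:8]\OC(F)(F)F>>CS(=O)(=O)[N:3]1[N:2]=[N:9][C@@H:1](C)[C@H:8]1OC(F)(F)F`, a methylsulfonyl group sits on N3 of the azide, N2 stands in the middle of the nitrogen chain, and N9 is the bare terminal nitrogen. On the alkene, C1 carries a methyl group and C8 carries a trifluoromethoxy group through its oxygen. As drawn, from left to right, this step is a 1,3-dipolar cycloaddition of an azide to an alkene. Two bonds form: N3-C8 joins the nitrogen bearing the sulfonyl group to the carbon bearing the trifluoromethoxy group, and N9-C1 joins the terminal nitrogen to the carbon bearing the methyl group. C8-C1 drops to a single bond, and N3-N2 drops to a single bond. The drawn product contains a five-membered ring of N3, N2, N9, C1 and C8.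

Three questions are open. How high does the saddle point lie? How much energy separates the two sides? What do other levels give for these two quantities?

The saddle point and the minima on both sides were optimised at B3LYP-D3(BJ)/def2-SVP, and each further level below is a single point on those structures. Here the level is B3LYP-D3(BJ)/def2-SVP in the gas phase, energies are told in electronic energy and a barrier is measured from the separated molecules, save where something else is named. The saddle point, where the reacting atoms form a ring of five atoms, carries a barrier that comes to 15.0 kcal/mol above the separated molecules, in electronic energy at B3LYP-D3(BJ)/def2-SVP in the gas phase. Between the reactants and the product, the calculation finds a reaction energy that comes to -30.1 kcal/mol between the separate, relaxed molecules of the two sides, in electronic energy at B3LYP-D3(BJ)/def2-SVP in the gas phase.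

With a second functional on the same basis set, the saddle point carries a barrier that comes to 15.3 kcal/mol above the separated molecules, in electronic energy at PBE0-D3(BJ)/def2-SVP//B3LYP-D3(BJ)/def2-SVP in the gas phase. For the two sides, the calculation on those geometries yields a reaction energy that comes to -37.1 kcal/mol between the separate, relaxed molecules of the two sides, in electronic energy at PBE0-D3(BJ)/def2-SVP//B3LYP-D3(BJ)/def2-SVP in the gas phase. Set against B3LYP-D3(BJ)/def2-SVP, PBE0-D3(BJ)/def2-SVP//B3LYP-D3(BJ)/def2-SVP moves the barrier, counted from the separated molecules, by 0.3 kcal/mol: the two values count as about the same; both barriers are in electronic energy in the gas phase.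

With a third functional, again on that basis set, the saddle point carries a barrier that comes to 20.1 kcal/mol above the separated molecules, in electronic energy at ωB97X-D/def2-SVP//B3LYP-D3(BJ)/def2-SVP in the gas phase. The two sides are separated by a reaction energy that comes to -36.5 kcal/mol between the separate, relaxed molecules of the two sides, in electronic energy at ωB97X-D/def2-SVP//B3LYP-D3(BJ)/def2-SVP in the gas phase. Set against B3LYP-D3(BJ)/def2-SVP, ωB97X-D/def2-SVP//B3LYP-D3(BJ)/def2-SVP raises the barrier, counted from the separated molecules, by 5.1 kcal/mol; both barriers are in electronic energy in the gas phase.

The final level keeps this functional and changes the basis set, and the saddle point here carries a barrier that comes to 25.9 kcal/mol above the separated molecules, in electronic energy at ωB97X-D/def2-TZVP//B3LYP-D3(BJ)/def2-SVP in the gas phase. Between the two sides stands a reaction energy that comes to -28.3 kcal/mol between the separate, relaxed molecules of the two sides, in electronic energy at ωB97X-D/def2-TZVP//B3LYP-D3(BJ)/def2-SVP in the gas phase. Set against B3LYP-D3(BJ)/def2-SVP, ωB97X-D/def2-TZVP//B3LYP-D3(BJ)/def2-SVP raises the barrier, counted from the separated molecules, by 10.9 kcal/mol; both barriers are in electronic energy in the gas phase.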